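Question: for the step `C[C:5](=[CH2:2])[C:6](F)=[CH2:1].Fc1cc(F)cc(C[CH:7]=[O:4])c1>>C[C:5]1=[C:6](F)[CH2:1][C@H:7](Cc2cc(F)cc(F)c2)[O:4][CH2:2]1`, what is "the barrier", given that one saddle point can be quoted as several correct numbers?

Two bonds form, C1-C7 and C2-O4. C7-O4 drops to a single bond, and so do C1-C6 and C5-C2, while C6-C5 rises to a double bond. C7 is the aldehyde carbon and O4 its oxygen. C1 and C2 are the two methylene ends of the diene, C6 bears the fluorine and C5 the methyl group. C1, C7, O4, C2, C5 and C6 make up the six-membered ring of the product. At the transition state the reacting atoms form a ring of six atoms, and the shape is exo. As drawn, from left to right, this step is a hetero-Diels-Alder reaction of a diene with a heterodienophile.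

Three questions are open. From which starting point is the climb counted? What happens to the number when the structures stay and the level of theory changes? And what does a continuum solvent do to it?

To begin with a reference value, here the level is ωB97M-V/def2-TZVP//B3LYP-D3(BJ)/def2-SVP in the gas phase, energies are told in electronic energy and a barrier is measured from the separated molecules, save where something else is named. The calculation gives a barrier of 23.2 kcal/mol in electronic energy above the separated molecules at ωB97M-V/def2-TZVP//B3LYP-D3(BJ)/def2-SVP in the gas phase.

The reactant end of the path is a minimum, the complex of the two partners, and this offers a second zero. Taken from there, the climb comes out as a barrier of 28.0 kcal/mol in electronic energy above the complex of the two partners at ωB97M-V/def2-TZVP//B3LYP-D3(BJ)/def2-SVP in the gas phase. The geometry's own level allows the same comparison of the two zeros. Counted from the complex of the two partners the barrier in electronic energy at B3LYP-D3(BJ)/def2-SVP in the gas phase is 7.5 kcal/mol higher than counted from the separated molecules. The depth of the complex is no sharp number here: in a double-zeta basis close partners borrow each other's basis functions, and that lowers both the complex and the transition state by a few kcal/mol against the separated molecules.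

How far does the number move when only the level is exchanged? The structures stay as they are for the next comparison. Keeping the structures of the saddle point and of the minima on both sides as B3LYP-D3(BJ)/def2-SVP gave them, the barrier in electronic energy above the separated molecules in the gas phase is 17.0 kcal/mol at B3LYP-D3(BJ)/def2-SVP, 21.1 kcal/mol at B3LYP-D3(BJ)/def2-TZVP, 18.0 kcal/mol at PBE0-D3(BJ)/def2-TZVP and 23.2 kcal/mol at ωB97M-V/def2-TZVP. Two of these values can also be read as shifts. For the first, with B3LYP-D3(BJ)/def2-SVP as the reference, B3LYP-D3(BJ)/def2-TZVP//B3LYP-D3(BJ)/def2-SVP gives a barrier, counted from the separated molecules, that is 4.1 kcal/mol higher, in electronic energy in the gas phase. For the second, with B3LYP-D3(BJ)/def2-SVP as the reference, PBE0-D3(BJ)/def2-TZVP//B3LYP-D3(BJ)/def2-SVP moves the barrier, counted from the separated molecules, by no more than 1.0 kcal/mol, in electronic energy in the gas phase: the two values count as about the same.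

The last variation is the medium, with two continuum models for each of two solvents. The barrier, counted from the separated molecules, rises by 2.8 kcal/mol on the way from the gas phase into a conductor-like polarizable continuum model of acetonitrile, at B3LYP-D3(BJ)/def2-SVP, in electronic energy, and the barrier, counted from the separated molecules, rises by 2.4 kcal/mol on the way from the gas phase into the SMD (solvation model based on density) continuum model of acetonitrile, at B3LYP-D3(BJ)/def2-SVP, in electronic energy. With the second solvent, the barrier, counted from the separated molecules, rises by 1.5 kcal/mol on the way from the gas phase into a conductor-like polarizable continuum model of toluene, at B3LYP-D3(BJ)/def2-SVP, in electronic energy, and the barrier, counted from the separated molecules, rises by 1.3 kcal/mol on the way from the gas phase into the SMD (solvation model based on density) continuum model of toluene, at B3LYP-D3(BJ)/def2-SVP, in electronic energy.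

Where does the step lead? The step has a reaction energy that comes to -22.5 kcal/mol in electronic energy between the minima at the two ends of the path at B3LYP-D3(BJ)/def2-SVP in the gas phase. The path closes with a reaction energy that comes to -24.9 kcal/mol in electronic energy between the minima at the two ends of the path at ωB97M-V/def2-TZVP//B3LYP-D3(BJ)/def2-SVP in the gas phase.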